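In the step `c1ccc(/[CH:6]=[CH:4]/[CH2:9][SiH3:8])cc1>>c1ccc([C@H:6]([SiH3:8])[CH:4]=[CH2:9])cc1`, which bonds change between the labelled atoms, and what barrier does the step carry?

C6 carries a phenyl ring and one hydrogen and is double-bonded to C4. C4 carries one hydrogen and is singly bonded to C9. C9 is a methylene carbon, and it carries the silyl group through Si8, which has three hydrogens as its other substituents. The double bond between C6 and C4 is drawn trans, with the phenyl ring and C9 on opposite sides. The step drawn here, read from left to right, is a 1,3-silyl shift of an allylsilane.

The reacting atoms form a chain of three carbons, C6, C4 and C9, with the phenyl ring at one end and the silyl group at the other. The ring bonds of the phenyl group stand unchanged on both sides of the arrow, and the link between the ring and C6 stays in place. Four bonds change. Si8-C9 breaks. Si8-C6 forms, so the silicon atom ends up on the carbon at the far end of the three-carbon chain. C9-C4 rises to a double bond. C4-C6 drops to a single bond. No hydrogen changes its place: C6 and C4 keep one each, C9 keeps two, and Si8 keeps its three. In the product, C6 bears the phenyl ring, the silyl group, one hydrogen and a vinyl group made of C4 and C9. These are four different substituents, which makes C6 a stereocentre, and it is drawn with one defined configuration.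

On geometries from B3LYP-D3(BJ)/def2-SVP throughout: electronic energies in the gas phase, with barriers from the reactant at its lowest located minimum. The barrier of this step: 50.3 kcal/mol at B3LYP/def2-SVP; 48.2 kcal/mol at B3LYP-D3(BJ)/def2-SVP; the move, -2.1 kcal/mol. In its class, 34 steps computed alike, the same change comes to -1.9 kcal/mol in the median and to between -2.8 kcal/mol and -0.3 kcal/mol in eight of ten: this step lies inside that span. Add the class's median to a barrier at B3LYP/def2-SVP: in eight of ten or more of these steps the sum lay within 1.6 kcal/mol of the barrier at B3LYP-D3(BJ)/def2-SVP; on a next step of the class allow for as much. Tried on this step: 48.4 kcal/mol expected, 48.2 kcal/mol found at B3LYP-D3(BJ)/def2-SVP: off by 0.2 kcal/mol, inside the allowance.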